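Let us walk through one ring closure, and you start, as always, with the drawing. The first molecule is `C[N:9]=[N+:1]=[N-:4]`: three nitrogens in a row, with a methyl group on N9, a formal positive charge on the middle atom N1 and a formal negative charge on the terminal atom N4. The second molecule is `COC(=O)[C:5]#[C:6]C(F)(F)F`: a carbon-carbon triple bond whose two ends carry different groups. What sits on C5? The methyl ester group. What sits on C6? The trifluoromethyl group.

Now look at the product, `COC(=O)[c:5]1[n:9](C)[n:1][n:4][c:6]1C(F)(F)F`. It holds a five-membered ring made of three nitrogens and two carbons. Which bonds does that require? N9-C5 forms, and N4-C6 forms. The methyl-bearing nitrogen is thus joined to the ester-bearing carbon, and the terminal nitrogen to the carbon with the trifluoromethyl group. Inside the ring, C5-C6 is a triple bond in the starting alkyne and is drawn as a ring bond in the product.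

That leaves you with questions which the drawing cannot settle. Do the two new bonds change at one time, or one after the other? Where on the way does the transition state lie? How high is the barrier?

Two conventions, then we set off. For anything said on how far a bond has come, bond orders are Wiberg bond orders in the IAO basis. For the energies, energies are given in electronic energy at B3LYP-D3(BJ)/def2-SVP in the gas phase, unless something else is named, and a barrier is counted from the complex of the two partners.

Begin near the reactant end and look at the two gaps between the molecules, the one from N9 to C5 and the one from N4 to C6. In the calculation, 24% into the stretch of the path in which the bonds change, the electronic energy at B3LYP-D3(BJ)/def2-SVP in the gas phase stands at 14.5 kcal/mol above the complex of the two partners; N9-C5 is 2.27 Å long (bond order 0.19), N4-C6 is 2.28 Å long (0.19). Set the two lengths side by side, and the two bond orders as well, and keep them in mind.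

Where is the top of the path? According to the computed path, the transition state lies at 33% of the stretch of the path in which the bonds change. How high is it? The calculation finds a 15.2 kcal/mol barrier in electronic energy above the complex of the two partners at B3LYP-D3(BJ)/def2-SVP in the gas phase. On the same geometries, a second method yields an 18.2 kcal/mol barrier in electronic energy above the complex of the two partners at ωB97M-V/def2-TZVP//B3LYP-D3(BJ)/def2-SVP in the gas phase.

Now the question of sequence, which you put to the whole path and not to a single point of it. Followed from one end to the other, along the path N9-C5 and N4-C6 change together.

What remains to look at? Go on to the product end, where the ring of the drawing is closed, and read the same two contacts again, along with the energy. There, 99% into the stretch of the path in which the bonds change, the electronic energy at B3LYP-D3(BJ)/def2-SVP in the gas phase stands at 50.7 kcal/mol below the complex of the two partners; N9-C5 is 1.43 Å long (bond order 1.19), N4-C6 is 1.39 Å long (1.29).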